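A: How high is the barrier for turning this amide?

B: Begin with the drawing. `c1c([C@@H]2C[C@@]3(N(C)C)C[C@H](c4ccccc4)[C@@H]2[CH2:4][N:1]([CH2:3]3)[C:7]([CH2:6][N:2]2CCCCC2)=[O:5])cccc1`

A: Where is the moving part?

B: C7 carries O5 and an arm that runs through C6 to N2, the nitrogen of a piperidine ring, while N1 sits in the bicyclic cage between the methylenes C3 and C4. The motion is a rotation around the carbon-nitrogen bond of a tertiary amide. C3 leads to the quaternary carbon bearing the dimethylamino group, and C4 leads to the bridgehead methine between the phenyl-bearing carbons. OrbMol v2 (a neural network potential) yielded the coordinates and energies.

A: And what did the forecaster make of it, seeing only the drawing and the motion?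

B: The forecaster took the barrier to be mainly the loss of the electronic link between N1 and the carbonyl, and began from the usual gas-phase figure for a dialkyl amide. It trimmed that figure a little, reasoning that the branched ring surroundings destabilised the starting form and that the withdrawing aminomethyl arm was only partly offset by its freedom to move. It judged that N2, whether turned away from O5 or interacting with the carbonyl, changed little at the saddle point. There it pictured N1 pyramidalising, its lone pair no longer feeding the carbonyl, and the axis stretching markedly. For the two minima it reasoned that the group facing the arm, rather than O5, bore the greater contact: C3 near the dimethylamino-bearing carbon at the start, and C4 near the phenyl-flanked bridgehead at the end. Those remote contacts seemed almost to cancel, leaving the end form a few tenths above the start.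

A: Now the calculation.

B: The zero is the starting form, in gas-phase electronic energy. It gives a barrier of 14.8 kcal/mol. The barrier is that of one initial conformer. On the barrier the forecaster said 15.5 kcal/mol, which is 0.7 kcal/mol too high. The second minimum sits 1.6 kcal/mol below the first. That leaves 16.4 kcal/mol for the reverse step. On the end minus the start the forecaster named 0.4 kcal/mol, which is 2.0 kcal/mol too high.

A: What happens at the axis?

B: C7-N1 passes from 1.37 Å before the turn to 1.44 Å at the saddle and to 1.36 Å after the turn. For the axis at the transition state the guess stood at 1.45 Å, 0.01 Å too long. The sum of the three bond angles at N1 moves from 359° through about 335° at the saddle point to 360°. C7-O5 goes from 1.23 Å before the turn to 1.20 Å at the saddle and to 1.23 Å after the turn.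

A: Which way does the carbonyl go round?

B: The torsion angle O5-C7-N1-C4 goes from about -10° before the turn to 62° at the transition state and to about -170° after the turn. At the saddle point the torsion O5-C7-N1-C3 comes to -64°; it is about -175° before the turn and about 10° after the turn. At the transition state both groups on N1 lean toward O5, one on each face of the carbonyl plane. The side of O5 is held by C4 before the turn and by C3 after the turn.

A: And the arm on C7?

B: C7-C6 turns as well on the way. At the transition state the dihedral angle N1-C7-C6-N2 comes to -178°; it is about -95° before the turn and about 90° after the turn.

A: What stands behind these figures?

B: The potential mimics ωB97M-V in def2-TZVPD.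

A: Is this the only route round?

B: Only one of the two paths over the top was calculated.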